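The structures already say much about where the two molecules differ at their reacting ends. In `Br/[CH:1]=[CH:5]/[CH:3]=[CH2:2]` the bromine sits on C1, one end of the chain C1, C5, C3, C2, and the other end, C2, is a methylene carbon. In `CNC(=O)[CH:4]=[CH2:9]` the amide group sits on C4, and its neighbour C9 is a methylene end.

Both chain ends must bond to the two alkene carbons, and this can happen in two ways. In the ortho pairing C2-C9 and C1-C4 form, and the carbon bearing bromine ends up bonded to the carbon bearing the amide. The endo ortho path is `Br/[CH:1]=[CH:5]/[CH:3]=[CH2:2].CNC(=O)[CH:4]=[CH2:9]>>CNC(=O)[C@H:4]1[C@@H:1](Br)[CH:5]=[CH:3][CH2:2][CH2:9]1`. In the meta pairing C2-C4 and C1-C9 form, and C9 ends up between the two substituted ring carbons. The endo meta path is `Br/[CH:1]=[CH:5]/[CH:3]=[CH2:2].CNC(=O)[CH:4]=[CH2:9]>>CNC(=O)[C@@H:4]1[CH2:2][CH:3]=[CH:5][C@H:1](Br)[CH2:9]1`. In every case C3-C5 rises to a double bond, while C2-C3, C5-C1 and C4-C9 drop to single bonds. The exo paths carry the same bond changes and lead to the stereoisomers `CNC(=O)[C@H]1CCC=C[C@@H]1Br` (exo ortho) and `CNC(=O)[C@H]1CC=C[C@H](Br)C1` (exo meta).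

From the structures the forecaster reasoned that the lone pairs on bromine would push density into the chain and concentrate the reactive orbital on C2. It reasoned that the amide carbonyl would pull density from its double bond and make C9 the more strongly interacting end. The forecaster judged that C2 with C9 would be the best electronic match, and that both ortho paths would lie below both meta paths. It expected the carbonyl of an endo arrangement to lie over the diene and lower the barrier through an attraction to it. The forecaster thought that bromine beside the amide would erode part of this advantage in the ortho pair, but that endo would still come first. The forecaster expected that the barriers would rise from endo ortho through exo ortho and endo meta to exo meta.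

Energies are given in electronic energy at ωB97M-V/def2-TZVP//B3LYP-D3(BJ)/def2-SVP in the gas phase, unless something else is named, and a barrier is counted from the separated molecules. The blind forecast that the barriers would rise in the order the endo ortho path, the exo ortho path, the endo meta path and the exo meta path holds as far as the calculation tells them apart: in rising order of the barrier in electronic energy above the separated molecules at ωB97M-V/def2-TZVP//B3LYP-D3(BJ)/def2-SVP in the gas phase: the exo ortho path, 15.3 kcal/mol, and the endo ortho path, 16.0 kcal/mol, about the same; the exo meta path, 17.1 kcal/mol, and the endo meta path, 17.9 kcal/mol, about the same.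

Within the ortho pair, the barrier in electronic energy above the separated molecules at ωB97M-V/def2-TZVP//B3LYP-D3(BJ)/def2-SVP in the gas phase of the exo ortho path and that of the endo ortho path lie 0.7 kcal/mol apart, which counts as about the same. The exo ortho path and the endo ortho path lie too close to name a winner. Between the two exo paths, the barrier in electronic energy above the separated molecules at ωB97M-V/def2-TZVP//B3LYP-D3(BJ)/def2-SVP in the gas phase of the exo meta path lies 1.8 kcal/mol above that of the exo ortho path. Across both the pairing and the endo and exo labels, the barrier in electronic energy above the separated molecules at ωB97M-V/def2-TZVP//B3LYP-D3(BJ)/def2-SVP in the gas phase of the endo meta path lies 2.6 kcal/mol above that of the exo ortho path.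

What do the four saddle points look like? Each transition state has a ring of six reacting atoms, and in each the amide carbonyl is s-cis to the reacting C4-C9 double bond. On the endo ortho path, C2-C9 at the transition state of the endo ortho path, 2.10 Å, is shorter than C1-C4, 2.44 Å. How far have these bonds come? The bond orders are of Wiberg's kind, in the IAO basis, at B3LYP-D3(BJ)/def2-SVP. C2-C9 stands at 44% of its change in bond order at the transition state of the endo ortho path, and C1-C4 stands at 27% of its change in bond order. At the transition state of the endo ortho path, C1-C4 is less advanced than C2-C9.

The exo ortho path has the same two new bonds: C1-C4 at the transition state of the exo ortho path, 2.45 Å, is longer than C2-C9, 2.09 Å. C2-C9 stands at 43% of its change in bond order at the transition state of the exo ortho path, and C1-C4 stands at 27% of its change in bond order.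

The meta pairing puts other atoms into the new bonds. On the endo meta path, C2-C4 at the transition state of the endo meta path, 2.34 Å, is longer than C1-C9, 2.17 Å. C2-C4 stands at 30% of its change in bond order at the transition state of the endo meta path, and C1-C9 stands at 39% of its change in bond order. The exo meta path comes next: C2-C4 at the transition state of the exo meta path, 2.36 Å, is longer than C1-C9, 2.14 Å. C2-C4 stands at 31% of its change in bond order at the transition state of the exo meta path, and C1-C9 stands at 40% of its change in bond order. Along the reaction coordinate, the transition state is early in all four paths.

There remains the balance between the two sides of each reaction. For the endo paths the calculation has a reaction energy on the endo ortho path of -49.0 kcal/mol in electronic energy between the separate, relaxed molecules of the two sides at ωB97M-V/def2-TZVP//B3LYP-D3(BJ)/def2-SVP in the gas phase. Beside it stands a reaction energy on the endo meta path of -48.2 kcal/mol in electronic energy between the separate, relaxed molecules of the two sides at ωB97M-V/def2-TZVP//B3LYP-D3(BJ)/def2-SVP in the gas phase. The exo ortho product comes with a reaction energy on the exo ortho path of -49.8 kcal/mol in electronic energy between the separate, relaxed molecules of the two sides at ωB97M-V/def2-TZVP//B3LYP-D3(BJ)/def2-SVP in the gas phase. The exo meta product comes with a reaction energy on the exo meta path of -50.5 kcal/mol in electronic energy between the separate, relaxed molecules of the two sides at ωB97M-V/def2-TZVP//B3LYP-D3(BJ)/def2-SVP in the gas phase.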